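Student: When someone quotes "the barrier" of this cycloaddition, which number is meant?

Let us begin with the two molecules as drawn. In `C=C[C:9]#[N+:5][O-:8]` the carbon C9 carries a vinyl group and is triply bonded to N5, which bears a formal positive charge; O8, with the formal negative charge, sits at the end of the chain. In `C[C:3]1=[CH:2]C1` the double bond C3-C2 lies inside a ring of three carbons; C3 carries a methyl group, C2 a hydrogen, and both are joined to the ring's methylene carbon. The product is `C=C[C:9]1=[N:5][O:8][C@@H:2]2C[C@:3]12C`. Reading it against the reactants, C9-C3 forms and O8-C2 forms. C9-N5 drops to a double bond and C3-C2 drops to a single bond. The reacting atoms C9, N5, O8, C2 and C3 form a ring of five atoms at the transition state.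

There is one saddle point. How high does it stand, in which kind of energy, and counted from where? A convention comes before any answer: energies are given in electronic energy at ωB97M-V/def2-TZVP//B3LYP-D3(BJ)/def2-SVP in the gas phase, unless something else is named, and a barrier is counted from the separated molecules.

Under that convention the calculation gives a barrier in electronic energy above the separated molecules at ωB97M-V/def2-TZVP//B3LYP-D3(BJ)/def2-SVP in the gas phase that comes to 13.6 kcal/mol.

Now we go through the kinds of energy in turn and keep the zero. What does zero-point energy do? On the geometry level's own energies, going from electronic energy to electronic energy with zero-point energy at B3LYP-D3(BJ)/def2-SVP in the gas phase moves the barrier, counted from the separated molecules, by 0.9 kcal/mol, which counts as about the same. Next comes enthalpy. The enthalpy of activation is the difference in heat content between the transition state and the starting point, made up of the electronic energy, the zero-point energy and the thermal terms. For this step, going from electronic energy to enthalpy at B3LYP-D3(BJ)/def2-SVP in the gas phase moves the barrier, counted from the separated molecules, by 0.3 kcal/mol, which counts as about the same. And the free energy? Here going from electronic energy to free energy (harmonic, 1 atm) at B3LYP-D3(BJ)/def2-SVP in the gas phase raises the barrier, counted from the separated molecules, by 12.6 kcal/mol. The low vibrational modes can be handled in another way, and then going from electronic energy to free energy (low modes after Grimme, 1 atm) at B3LYP-D3(BJ)/def2-SVP in the gas phase raises the barrier, counted from the separated molecules, by 13.3 kcal/mol. The standard state is the remaining choice among the kinds of energy, and with it going from electronic energy to free energy (low modes after Grimme, 1 M) at B3LYP-D3(BJ)/def2-SVP in the gas phase raises the barrier, counted from the separated molecules, by 11.4 kcal/mol. For the same saddle point the computed value is then a barrier in free energy (low modes after Grimme, 1 M) above the separated molecules at ωB97M-V/def2-TZVP//B3LYP-D3(BJ)/def2-SVP in the gas phase that comes to 24.9 kcal/mol.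

Now the other question: from where is the count taken? The two partners form a complex on their way to the saddle point, and that complex is a starting point of its own. Counting from it, one finds a barrier in electronic energy above the complex of the two partners at ωB97M-V/def2-TZVP//B3LYP-D3(BJ)/def2-SVP in the gas phase that comes to 16.6 kcal/mol. How far apart do the two zeros lie on the geometry level's own energies? There, counted from the complex of the two partners the barrier in electronic energy at B3LYP-D3(BJ)/def2-SVP in the gas phase is 4.4 kcal/mol higher than counted from the separated molecules. The depth of the complex is no sharp number here: in a double-zeta basis close partners borrow each other's basis functions, and that lowers both the complex and the transition state by a few kcal/mol against the separated molecules.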